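The bonds to be made and broken can be named by atom label from this drawing: `CC[N+:5](=[CH2:3])[O-:6].C[C:4]([N+](=O)[O-])=[CH2:2]>>CC[N:5]1[CH2:3][CH2:2][C@@:4](C)([N+](=O)[O-])[O:6]1`. As drawn, from left to right, this step is a 1,3-dipolar cycloaddition of a nitrone to an alkene. C3-C2 forms as a new bond between two methylene carbons, and O6-C4 forms as a new bond between the oxygen of one molecule and a carbon of the other. C3-N5 drops to a single bond, and C2-C4 drops to a single bond, which takes one double bond away from each molecule on the left. The first of these molecules, `[CH2:3]=[N+:5]([O-:6])CC`, is the nitrone: N5 carries the ethyl group and a formal positive charge, O6 carries a formal negative charge, and C3 is its methylene end. The second, `[CH2:2]=[C:4](C)[N+](=O)[O-]`, is the alkene: C2 is its methylene end, and C4 carries a methyl group and a nitro group. On the right stands one molecule, `CC[N:5]1[CH2:3][CH2:2][C@@:4](C)([N+](=O)[O-])[O:6]1`, with a five-membered ring of N5, C3, C2, C4 and O6. N5 and O6 carry no formal charge there. C4 is now bonded to four different groups, O6, C2, the methyl group and the nitro group, and the drawing gives it one defined configuration. The energies are electronic, in the gas phase; by reaction energy is meant the difference between the separate, relaxed molecules of the two sides; one set of geometries, optimised at B3LYP-D3(BJ)/def2-SVP, serves both levels. The reaction energy of this step is -38.0 kcal/mol at M06-2X/def2-TZVP, -39.6 kcal/mol at ωB97M-V/def2-TZVP: a shift of -1.6 kcal/mol. Among the 482 steps counted for this class, shifts run from -2.5 kcal/mol to -0.8 kcal/mol in eight cases of ten, with a median of -1.6 kcal/mol; this step, one of those counted, lies inside that span. For a further step of this class, its reaction energy at M06-2X/def2-TZVP less 1.6 kcal/mol stands for the one at ωB97M-V/def2-TZVP; the margin is 0.9 kcal/mol, that span's farthest reach from its median; that margin is on the change of level alone. Worked on this step, -38.0 kcal/mol less 1.6 kcal/mol makes -39.6 kcal/mol: the value at ωB97M-V/def2-TZVP, to the tenth.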